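Which groups sit at the reacting atoms? The step as drawn is `COC(=O)O[CH2:6][C:3](=O)[CH:8]=[N+:7]=[N-:9]>>COC(=O)O[CH2:6][CH:8]=[C:3]=O.[N:7]#[N:9]`. On the left stands one molecule, a diazo ketone. Its ketone carbon C3 lies between the methylene carbon C6 and the diazo carbon C8. C6 carries the oxygen of a methyl carbonate group. C8 carries one hydrogen atom and the diazo group, drawn with a formal positive charge on N7 and a formal negative charge on N9.

The step drawn here, read from left to right, is a Wolff rearrangement.

What stands on the right? There are two molecules, and neither has a formal charge. One is a ketene, in which C3 bears a double bond to oxygen and a double bond to C8, and C8 bears the methylene carbon C6. The other is dinitrogen, made of N7 and N9 joined by a triple bond.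

Which bonds are new, and which are gone? C6-C8 forms: the methylene carbon is now joined to the former diazo carbon. C6-C3 breaks, which parts the methylene carbon from the former ketone carbon. C8-N7 breaks as well, and this bond is the only link between the ketene and dinitrogen on the left.

Which bonds stay but change in kind? C3-C8, drawn single on the left, rises to a double bond. N7-N9, drawn double on the left, is drawn triple on the right.

Throughout this class one molecule becomes two; geometries, harmonic frequencies and energies are all computed at B3LYP-D3(BJ)/def2-SVP in the gas phase; for both reaction energies the reactant side's energy is taken off the product side's: a difference between the separate, relaxed molecules of the two sides; 298.15 K, every species an ideal gas at 1 atm.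

The correction of this step is -11.7 kcal/mol: its reaction energy is -25.0 kcal/mol in electronic energy and -36.7 kcal/mol in free energy.

The entropy term alone comes to -10.1 kcal/mol: two molecules move and turn freely where one did, and what was vibration is now free motion; the rest of the correction, -1.6 kcal/mol, is zero-point energy and thermal enthalpy.

Whatever the class, over 8,144 computed steps in which one molecule becomes two, the largest with 24 non-hydrogen atoms, the correction has a median of -15.1 kcal/mol, and four in five lie between -17.1 kcal/mol and -13.3 kcal/mol; for a similar step of a class not counted here: take 15.1 kcal/mol off its electronic reaction energy; margin 2.0 kcal/mol. That margin comes from the steps counted, most of which lose a small molecule, and does not hold for every class: many steps that split a molecule take off about 18 kcal/mol.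

For the 110 steps counted in this class alone the correction has a median of -12.7 kcal/mol and spans -13.3 kcal/mol to -12.1 kcal/mol in four cases of five; this step's own correction lies over that range.

The reaction energy in free energy of a further step of this class is estimated by its electronic reaction energy less 12.7 kcal/mol, the margin being 0.6 kcal/mol, as far as that range reaches from the median; the two margins come from how far the corrections scatter; the error of the level itself is in neither.

On this step the coarser rule gives -40.1 kcal/mol against -36.7 kcal/mol computed: 3.4 kcal/mol apart, outside the coarser rule's margin of 2.0 kcal/mol.

By the class's median, -25.0 kcal/mol less 12.7 kcal/mol, the estimate for this step is -37.7 kcal/mol: a gap of 1.0 kcal/mol to the computed -36.7 kcal/mol, outside the class's margin of 0.6 kcal/mol; here the class's rule comes nearer. With the geometries unchanged, a better level, ωB97M-V/def2-TZVP, gives this step an electronic reaction energy of -36.3 kcal/mol.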